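`N#Cc1cccc([C@@:8]23[CH:6]=[CH:9][C@@H:7]([CH:3]=[CH:10]2)[CH2:11][CH2:2]3)c1`

Two bonds have to be broken here, C8-C2 and C7-C11, and none has to be made from scratch: `N#Cc1cccc([C@@:8]23[CH:6]=[CH:9][C@@H:7]([CH:3]=[CH:10]2)[CH2:11][CH2:2]3)c1>>N#Cc1cccc(-[c:8]2[cH:6][cH:9][cH:7][cH:3][cH:10]2)c1.[CH2:11]=[CH2:2]`.

Start with the left side of the drawing. The reactant is a bicyclic diene with two bridgehead carbons, C8 and C7. Three bridges of two carbons each link them. Two of these bridges, C6-C9 and C3-C10, are drawn as double bonds, and the third, C11-C2, is a saturated pair of methylene carbons. C8 carries the aryl ring with the cyano group, which stands meta to the link, and C7 carries a hydrogen. Now count the ring made by C8, C6, C9, C7, C3 and C10: it has six atoms, with C2 and C11 strapped across it.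

Break C8-C2 and C7-C11, and the saturated bridge leaves as ethene. That pair of carbons needs a second bond, so C11-C2 rises to a double bond. C8 and C7 are each short of a bond, and the ring supplies it: C8-C6, C8-C10, C9-C7 and C7-C3 gain double-bond character. C6-C9 and C3-C10 end as bonds of a new aryl ring, and the product is a biaryl with the cyano group untouched. Read backward, this is ethene adding across C8 and C7 of that aryl ring, so the step is a retro-Diels-Alder reaction. No hydrogen moves, and the bond changes stay within these eight carbons. What does it cost to get over the saddle point between these two ends?

No structure was relaxed in a solvent: each number there rests on single points at the gas-phase geometries and is set against the gas phase; energies are electronic, at B3LYP-D3(BJ)/def2-SVP, the barrier counted from the minimum at the reactant end of the path; 0.5 kcal/mol or less counts as about the same.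

Shedding ethene from this bicyclic diene takes a barrier of 25.6 kcal/mol in the gas phase.

The cyano group stands on the aryl ring, outside the set of changing bonds.

For acetonitrile, the conductor-like model lowers the barrier by 0.5 kcal/mol; SMD leaves it unchanged to the tenth of a kcal/mol: both count as about the same as in the gas phase.

For toluene, the conductor-like model lowers the barrier by 0.2 kcal/mol; SMD raises it by 0.3 kcal/mol: both count as about the same as in the gas phase.

Acetonitrile and toluene leave the barrier about where the other does, 0.3 kcal/mol apart, both in the conductor-like model.

Charges are IAO charges.

The labelled atoms are C8, C6, C9, C7, C3 and C10 of the ring that becomes the new aryl ring, plus C11 and C2 of the saturated bridge; at them C8-C2 and C7-C11 break, C11-C2 rises to a double bond, C8-C6, C8-C10, C9-C7 and C7-C3 gain double-bond character, and C6-C9 and C3-C10 end as bonds of the new aryl ring.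

At the transition state the labelled atoms bear about as much charge, signs aside, as at the reactant end of the path.

Of every 100 steps computed alike whose labelled atoms bear about as much charge, signs aside, at the transition state, acetonitrile in the conductor-like model lowers the barrier in 47, leaves it about the same in 35 and raises it in 18: this step is one of the 35 with about the same barrier; in SMD acetonitrile leaves this step's barrier about the same. With the geometries unchanged, a better level, ωB97M-V/def2-TZVP, gives this step a gas-phase barrier of 32.9 kcal/mol.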